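Start with me at the reactant end of the path, where every bond is still the one you can draw. The molecule is `CNC(=O)/[CH:9]=[CH:2]\[O:1][CH2:6][CH:3]=[CH2:8]`. Read the chain with your finger: the methylamide group hangs on C9, C9 is doubly bonded to C2, C2 carries the ether oxygen O1, and O1 holds the allyl group through C6, which leads on to C3 and then to the terminal methylene C8. Now look at where the reaction is going: `CNC(=O)[C@@H:9]([CH2:8][CH:3]=[CH2:6])[CH:2]=[O:1]`. What has to happen to get there? One new bond is made and one old bond is given up. C9-C8 forms, and O1-C6 breaks. The other four bonds of the chain trade places in their order. C2-O1 rises to a double bond and gives the aldehyde; C6-C3 rises to a double bond and gives the new vinyl end. C9-C2 drops to a single bond, and C3-C8 drops to a single bond. Count the atoms involved and you see a loop: at the transition state the reacting atoms form a ring of six atoms, and the calculation finds it in a chair shape.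

That leaves you with three open questions. Where along the path does the top of the barrier lie? How high is it? And do the making and the breaking go hand in hand, or one after the other?

Two conventions, to let you read what comes. On energies: unless something else is named, an energy here is an electronic energy at B3LYP-D3(BJ)/def2-SVP in the gas phase, and a barrier is counted from the minimum at the reactant end of the path. On the bookkeeping of bonds: the bond orders are of Wiberg's kind, in the IAO basis and the charges are IAO charges.

Now walk along the path and stop at the summit. What do you watch there? Keep your eye on the two ends of the loop, the gap between C9 and C8 and the ether link at O1 and C6. In the computed path, 36% into the stretch of the path in which the bonds change, the electronic energy at B3LYP-D3(BJ)/def2-SVP in the gas phase stands at 22.8 kcal/mol above the minimum at the reactant end of the path; C9-C8 is 2.44 Å long (bond order 0.25), O1-C6 is 1.96 Å long (0.41). As for the saddle point, the transition state lies at 36% of the stretch of the path in which the bonds change.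

How high is it, then? The climb along this path amounts to a 22.8 kcal/mol barrier in electronic energy above the minimum at the reactant end of the path at B3LYP-D3(BJ)/def2-SVP in the gas phase. Put a second energy on the same geometries and you get a 28.5 kcal/mol barrier in electronic energy above the minimum at the reactant end of the path at ωB97M-V/def2-TZVP//B3LYP-D3(BJ)/def2-SVP in the gas phase.

Move on past the summit toward the product side. What is there to look at next? The same two distances again, and the energy with them. Ask yourself how much of the ether link remains, and what stands between the two carbon ends now. At this stop, 75% into the stretch of the path in which the bonds change, the electronic energy at B3LYP-D3(BJ)/def2-SVP in the gas phase stands at 7.4 kcal/mol above the minimum at the reactant end of the path; C9-C8 is 1.93 Å long (bond order 0.71), O1-C6 is 2.36 Å long (0.08).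

One question is still open: which of the two bonds moves first? You have both stops in front of you, each with its pair of bond orders. As for the sequence, along the path O1-C6 changes before C9-C8.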